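Let us put one starting structure on the board and open it two ways. It is a four-membered ring with a carbonyl group, a methyl group and a phenoxy group, written for one path as `C[C:4]1=[CH:7][C:1](=O)[C@@H:2]1Oc1ccccc1` and for the other as `C[C:4]1=[CH:7][C:1](=O)[C@H:2]1Oc1ccccc1`. The two drawings differ in the stereo mark at the ring carbon that holds the phenoxy group, and in nothing else. They are mirror images, and the hand drawn is arbitrary: either enantiomer can take either path.

First we name the atoms. C1 carries the carbonyl oxygen, C2 carries the phenoxy oxygen and one hydrogen, C4 carries the methyl group, and C7 carries one hydrogen. C4 and C7 share the ring's double bond.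

Both paths make the same changes. C1-C2 breaks. C1-C7 rises to a double bond. C4-C2 rises to a double bond. C7-C4 drops to a single bond. The ring is gone and an open chain stands in its place, with C1 doubly bonded to C7 and to its oxygen.

The list of bonds, then, gives us no fork. The fork lies in the new alkene at C4-C2, drawn Z in `C[C:4]1=[CH:7][C:1](=O)[C@@H:2]1Oc1ccccc1>>C/[C:4]([CH:7]=[C:1]=O)=[CH:2]/Oc1ccccc1` and E in `C[C:4]1=[CH:7][C:1](=O)[C@H:2]1Oc1ccccc1>>C/[C:4]([CH:7]=[C:1]=O)=[CH:2]\Oc1ccccc1`. We have three things to ask. How far has C1-C2 stretched at each saddle point? How high does each saddle point stand? And where does each open chain end up against the ring?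

We take the Z-alkene path to its saddle point, and the optimised structure there has C1-C2 measuring 2.15 Å at the Z-alkene transition state. Now the E-alkene path, taken the same way: its saddle point has C1-C2 measuring 2.09 Å at the E-alkene transition state.

Before we talk of how far the bonds have changed, a word on the yardstick: by bond order is meant the Wiberg bond order in the IAO basis, at B3LYP-D3(BJ)/def2-SVP. Where do the two saddle points stand between ring and chain? The transition state is central in both paths.

Now we need energies, and for them one convention: unless something else is named, an energy here is an electronic energy at ωB97M-V/def2-TZVP on geometries from B3LYP-D3(BJ)/def2-SVP in the gas phase, and a barrier is counted from the reactant at its lowest located minimum. How high does each saddle point stand? Going from the E-alkene path to the Z-alkene path raises the barrier in electronic energy above the reactant at its lowest located minimum at ωB97M-V/def2-TZVP//B3LYP-D3(BJ)/def2-SVP in the gas phase by 11.4 kcal/mol, from 25.6 kcal/mol to 37.0 kcal/mol. The E-alkene path is favoured over the Z-alkene path, of the paths computed.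

Next we look for what sets the two saddle points apart. We return to the stretched ring bond: C1-C2 at the Z-alkene transition state, 2.15 Å, is longer than that bond at the E-alkene transition state, 2.09 Å.

And the two open chains against the ring? The reaction energy in electronic energy between the separate, relaxed molecules of the two sides at ωB97M-V/def2-TZVP//B3LYP-D3(BJ)/def2-SVP in the gas phase on the E-alkene path, -0.1 kcal/mol, is higher than that on the Z-alkene path, -1.8 kcal/mol.

Last, the same pair of saddle points at the level used for the geometries: the barrier in electronic energy above the reactant at its lowest located minimum at B3LYP-D3(BJ)/def2-SVP in the gas phase on the E-alkene path, 22.5 kcal/mol, is lower than that on the Z-alkene path, 33.8 kcal/mol.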